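Let us put the reaction on the board: `O=[C:3]=[CH:4]Cl.CC(C)OC[CH:7]=[O:6]>>CC(C)OC[C@H:7]1[C@@H:4](Cl)[C:3](=O)[O:6]1`. In the first molecule C4 carries the chlorine and a hydrogen and is double-bonded to C3, and C3 carries the terminal oxygen. In the second molecule C7 carries a hydrogen and is double-bonded to O6, and the isopropoxymethyl group sits on C7. We see that C4-C7 and C3-O6 form. C4-C3 and C7-O6 each drop to a single bond. The product holds a four-membered ring. As drawn, from left to right, this step is a [2+2] cycloaddition of a ketene with a carbonyl compound to a beta-lactone.

The forecaster reasoned that C3 should be strongly electrophilic. It reasoned that O6 should attack C3 through a polar transition state. The forecaster thought that this polar character would keep the barrier within reach. The chlorine on C4 was expected to make the ketene a better electrophile and to ease the barrier. The forecaster expected the two new sigma bonds to outweigh the two pi bonds they replace. It thought the four-membered ring would give part of that gain back.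

Now we need an energy scale. Barriers are counted from the separated molecules; unless something else is named they are given in electronic energy, in the gas phase, at ωB97M-V/def2-TZVP//B3LYP-D3(BJ)/def2-SVP. For the climb to the saddle point, the calculation gives a barrier of 23.2 kcal/mol in electronic energy above the separated molecules at ωB97M-V/def2-TZVP//B3LYP-D3(BJ)/def2-SVP in the gas phase. The blind forecast of 29.0 kcal/mol for the barrier in electronic energy above the separated molecules at ωB97M-V/def2-TZVP//B3LYP-D3(BJ)/def2-SVP in the gas phase lies 5.8 kcal/mol over the calculated value.

Let us walk through the kinds of energy. With the vibrations at their zero point we have a barrier of 24.8 kcal/mol in electronic energy with zero-point energy above the separated molecules at ωB97M-V/def2-TZVP//B3LYP-D3(BJ)/def2-SVP in the gas phase. Then we write a barrier of 24.0 kcal/mol in enthalpy above the separated molecules at ωB97M-V/def2-TZVP//B3LYP-D3(BJ)/def2-SVP in the gas phase. The enthalpy of activation is the heat taken up at constant pressure in reaching the saddle point. Next comes a barrier of 37.9 kcal/mol in free energy (harmonic, 1 atm) above the separated molecules at ωB97M-V/def2-TZVP//B3LYP-D3(BJ)/def2-SVP in the gas phase. Treating the low modes differently, we have a barrier of 38.4 kcal/mol in free energy (low modes after Grimme, 1 atm) above the separated molecules at ωB97M-V/def2-TZVP//B3LYP-D3(BJ)/def2-SVP in the gas phase. A change of standard state brings us to a barrier of 36.0 kcal/mol in free energy (harmonic, 1 M) above the separated molecules at ωB97M-V/def2-TZVP//B3LYP-D3(BJ)/def2-SVP in the gas phase. Beside it stands a barrier of 36.5 kcal/mol in free energy (low modes after Grimme, 1 M) above the separated molecules at ωB97M-V/def2-TZVP//B3LYP-D3(BJ)/def2-SVP in the gas phase.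

Now the starting point of the count. Where do we stand once the two partners have met? From there the calculation has a barrier of 26.2 kcal/mol in electronic energy above the complex of the two partners at ωB97M-V/def2-TZVP//B3LYP-D3(BJ)/def2-SVP in the gas phase. On the same footing we also note a barrier of 31.5 kcal/mol in free energy (harmonic, 1 M) above the complex of the two partners at ωB97M-V/def2-TZVP//B3LYP-D3(BJ)/def2-SVP in the gas phase.

Where does the step lead? Along the path we have a -35.4 kcal/mol reaction energy in electronic energy between the minima at the two ends of the path at ωB97M-V/def2-TZVP//B3LYP-D3(BJ)/def2-SVP in the gas phase. Beside it stands a -34.4 kcal/mol reaction energy in electronic energy between the minima at the two ends of the path at B3LYP-D3(BJ)/def2-SVP in the gas phase. The third figure is a -39.7 kcal/mol reaction energy in electronic energy between the separate, relaxed molecules of the two sides at ωB97M-V/def2-TZVP//B3LYP-D3(BJ)/def2-SVP in the gas phase. The blind forecast of -30.0 kcal/mol for the reaction energy in electronic energy between the separate, relaxed molecules of the two sides at ωB97M-V/def2-TZVP//B3LYP-D3(BJ)/def2-SVP in the gas phase lies 9.7 kcal/mol over the calculated value.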